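Start with what sits on the reacting atoms in `C[C@:7]1(c2ccccc2F)[CH2:3][C:5](=O)[O:6]1>>C[C:7](c1ccccc1F)=[O:6].O=[C:5]=[CH2:3]`: C7 carries a methyl group and a phenyl ring with fluorine ortho to the point of attachment, C3 is a methylene with two hydrogens, and C5 is a carbonyl carbon. As drawn, from left to right, this step is a [2+2] cycloreversion of a beta-lactone to a ketene and a carbonyl compound.

The left side is one molecule, `C[C@:7]1(c2ccccc2F)[CH2:3][C:5](=O)[O:6]1`, a four-membered ring with its carbonyl oxygen outside the ring. All the substituents of this ring stand on C7, which is a stereocentre as drawn, with four different groups. O6 is the ring oxygen, bonded to C5 and C7.

The right side holds two molecules. `C[C:7](=[O:6])c1ccccc1F` is the ketone, with C7 as its carbonyl carbon and O6 as its carbonyl oxygen; the fluorinated aryl ring stands directly on that carbonyl carbon. `[CH2:3]=[C:5]=O` is ketene, with C3 as its methylene end and C5 as its central carbon, and its oxygen is the carbonyl oxygen of the lactone.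

Two bonds break: C3-C7 and O6-C5. These two share no atom. On the right side, no pair of atoms is bonded that was unbonded on the left. C3-C5 rises to a double bond, and C7-O6 rises to a double bond. The ring is gone, and C7 is no longer a stereocentre.

Throughout this class one molecule becomes two; everything here is at B3LYP-D3(BJ)/def2-SVP in the gas phase, the geometries and harmonic frequencies too; a reaction energy here is the product side's energy less the reactant side's, taken between the separate, relaxed molecules of the two sides; each species counts as an ideal gas at 1 atm, 298.15 K. The electronic reaction energy of this step, 27.1 kcal/mol, becomes 9.8 kcal/mol in free energy: the correction amounts to -17.3 kcal/mol. One molecule ends as two, so vibration has turned into free motion: the entropy term alone comes to -13.8 kcal/mol; the remaining -3.5 kcal/mol of the correction comes from zero-point energy and thermal enthalpy. Across all classes, over 8,144 computed steps in which one molecule becomes two (none larger than 24 non-hydrogen atoms), -15.1 kcal/mol is the median correction, and from -17.1 kcal/mol to -13.3 kcal/mol lie four in five; without a class to go by, the estimate is the electronic reaction energy less 15.1 kcal/mol, give or take 2.0 kcal/mol. That margin comes from the steps counted, most of which lose a small molecule, and does not hold for every class: many steps that split a molecule take off about 18 kcal/mol. Counting this class alone, 167 steps give a median correction of -17.5 kcal/mol, four in five between -18.4 kcal/mol and -16.9 kcal/mol; this step lies inside that range. Knowing the class sharpens the estimate: take 17.5 kcal/mol off the electronic reaction energy of a further step to reach the one in free energy, margin 0.9 kcal/mol (how far that range reaches from its median); a margin here is on the correction alone, not on the reaction energy's own accuracy. For this step the count of molecules alone leads to 12.0 kcal/mol, the calculation to 9.8 kcal/mol: a gap of 2.2 kcal/mol, outside the count's margin of 2.0 kcal/mol. The class's rule, worked likewise: 27.1 kcal/mol less 17.5 kcal/mol gives 9.6 kcal/mol, 0.2 kcal/mol from the computed 9.8 kcal/mol, inside the class's margin of 0.9 kcal/mol; here the class's rule comes nearer.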